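`C1COC([C:6](C2OCCO2)=[O+:5][O-:8])O1`

Study notes on this step, for later. Bond changes: C6-O8 has to form, and C6-O5 drops to a single bond. The drawing shows no bond that breaks, and the oxygen-oxygen link stands on both sides. The reaction as drawn: `C1COC([C:6](C2OCCO2)=[O+:5][O-:8])O1>>C1COC([C:6]2(C3OCCO3)[O:8][O:5]2)O1`.

As drawn, from left to right, this step is a closure of a carbonyl oxide to a dioxirane.

Reading the left side: C6 is double-bonded to O5, O5 carries the formal plus charge, and O8, bonded to O5 alone, carries the formal minus charge. On the right side both formal charges are gone, and O8 is bonded to O5 and C6. C6 goes from three bonded neighbours on the left to four on the right. That right side has a new three-membered ring of one carbon and two oxygen atoms. C6 also carries two identical substituents, drawn alike on both sides of the arrow. Each of them is a five-membered ring of three carbon and two oxygen atoms, attached through the carbon that stands between the two oxygens. So the only changes in the drawing sit at the three atoms C6, O5 and O8.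

The energies come from the calculation. Conventions for everything below: the setting, unless another is named: electronic energy, B3LYP-D3(BJ)/def2-SVP, the gas phase; a barrier is measured from the minimum at the reactant end of the path. For the changing bonds, the bond orders are of Wiberg's kind, in the IAO basis and the charges are IAO charges.

Where on the path does the transition state lie? The transition state comes at 4% of the stretch of the path in which the bonds change. How far has C6-O8 come at that point? Early or late is judged here by the bond order: the forming bond has come 9% of its way at the transition state (early under 40%, late over 60%), which makes it early; the place on the way, in per cent of the stretch, is a second measure. Along the path the bonds change in one stage.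

Now look at C6-O8: at 4% of the stretch of the path in which the bonds change the electronic energy at B3LYP-D3(BJ)/def2-SVP in the gas phase is 18.4 kcal/mol above the minimum at the reactant end of the path, with C6-O8 at 1.99 Å (bond order 0.39).

Next, how high is the barrier? The calculation gives a barrier of 18.4 kcal/mol above the minimum at the reactant end of the path, in electronic energy at B3LYP-D3(BJ)/def2-SVP in the gas phase. Beside it stands a barrier of 16.6 kcal/mol above the minimum at the reactant end of the path, in electronic energy at ωB97M-V/def2-TZVP//B3LYP-D3(BJ)/def2-SVP in the gas phase.

How far along the stretch does C6-O8 reach the middle of its change? C6-O8 reaches half of its change at 39% of the stretch of the path in which the bonds change.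

Then what about C6-O8 near the close of the stretch, and where is the energy by then? At 92% of the stretch of the path in which the bonds change the electronic energy at B3LYP-D3(BJ)/def2-SVP in the gas phase is 11.7 kcal/mol below the minimum at the reactant end of the path, with C6-O8 at 1.48 Å (bond order 0.89).

From the point at 92% of that stretch the energy has 13.4 kcal/mol yet to fall to the minimum at the product end of the path. The step comes out with a reaction energy of -25.1 kcal/mol between the minima at the two ends of the path, in electronic energy at B3LYP-D3(BJ)/def2-SVP in the gas phase.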